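`C[N-:2][N+:8]#[C:7]c1ccc(C#N)cc1.FC(F)(F)[N:6]=[CH2:1]`

Start with the ring of five atoms in which the bonds change: N2, N8, C7, N6 and C1. Here is the reaction as drawn: `C[N-:2][N+:8]#[C:7]c1ccc(C#N)cc1.FC(F)(F)[N:6]=[CH2:1]>>C[N:2]1[N:8]=[C:7](c2ccc(C#N)cc2)[N:6](C(F)(F)F)[CH2:1]1`. As drawn, from left to right, this step is a 1,3-dipolar cycloaddition of a nitrile imine to an imine. Partner A is `C[N-:2][N+:8]#[C:7]c1ccc(C#N)cc1`, which bears N2, C7 and N8, and partner B is `[CH2:1]=[N:6]C(F)(F)F`, which bears C1 and N6.

What can you read off the drawing? Two bonds form, C7-N6 and N2-C1. N6-C1 drops to a single bond. C7-N8 is triple on the left and double on the right. And the groups? N2 carries a methyl group, C7 an aryl ring with a cyano group on it, N6 a trifluoromethyl group, and C1 is a methylene end. That leaves you with open questions. How long are the new bonds at the saddle point? Which partner gives electrons? How high is the barrier, and where does the step end?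

Take the lengths. The optimised structure has 2.38 Å for C7-N6 and 2.17 Å for N2-C1 at the transition state. For scale, you find C7-N6 measuring 1.44 Å at the product end of the path and N2-C1 measuring 1.46 Å. How far has each new bond come? The bond orders are of Wiberg's kind, in the IAO basis and the charges are IAO charges, at B3LYP-D3(BJ)/def2-SVP. C7-N6 has made 17% of its change in bond order at the transition state, and N2-C1 has made 29% of its change in bond order. On average the two forming bonds stand at 23% of their change in bond order, and the saddle point is early. And the multiple bonds of the two partners? The saddle point has a bond order of 2.13 for C7-N8 at the transition state and a bond order of 1.61 for N6-C1.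

Now, who gives electrons? Partner A has given up 0.18 e of charge at the transition state, and partner B has taken up 0.18 e of charge at the transition state. Turn to the frontier orbitals and you see that the gap from the HOMO of partner B to the LUMO of partner A at B3LYP-D3(BJ)/def2-SVP, 6.2 eV, is larger than the gap from the HOMO of partner A to the LUMO of partner B at B3LYP-D3(BJ)/def2-SVP, 4.1 eV.

Next come the energies. Energies are given in electronic energy at ωB97M-V/def2-TZVP//B3LYP-D3(BJ)/def2-SVP in the gas phase and a barrier is counted from the complex of the two partners, unless something else is named. What does it cost to bend each partner into shape? The electronic distortion energy of partner B at B3LYP-D3(BJ)/def2-SVP in the gas phase, 5.2 kcal/mol, is smaller than that of partner A, 10.4 kcal/mol. Set beside that, the calculation has an electronic interaction energy of -22.5 kcal/mol between the two distorted partners at the transition state at B3LYP-D3(BJ)/def2-SVP in the gas phase.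

How high is the barrier, then? The climb comes out as a 3.6 kcal/mol barrier at ωB97M-V/def2-TZVP//B3LYP-D3(BJ)/def2-SVP in the gas phase, in electronic energy, above the complex of the two partners. And where does the step end? The path closes with a -58.6 kcal/mol reaction energy at ωB97M-V/def2-TZVP//B3LYP-D3(BJ)/def2-SVP in the gas phase, in electronic energy, between the minima at the two ends of the path.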